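I start at the reactant end, with every bond still as drawn. The molecule is `CC(C)/[CH:2]=[CH:6]/[O:7][CH2:4]/[CH:9]=[CH:5]\C`. I read it atom by atom. C2 carries the isopropyl group and is doubly bonded to C6. C6 is bonded to O7. O7 is bonded to the methylene carbon C4. C4 is bonded to C9, and C9 is doubly bonded to C5, which carries a methyl group. That is a chain of six atoms with a double bond at each end and the oxygen in the middle.

Now the product, `CC(C)[C@H:2]([C@H:5](C)[CH:9]=[CH2:4])[CH:6]=[O:7]`. I compare the two. C2-C5 forms. O7-C4 breaks. C6-O7 rises to a double bond, which gives the aldehyde. C4-C9 rises to a double bond, which gives the terminal vinyl group. C2-C6 drops to a single bond. C9-C5 drops to a single bond. One bond forms, one breaks, four change their order. The six reacting atoms form a ring of six at the transition state, and its shape is a chair.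

My questions are these. Do the making and the breaking go together, or one after the other? Where on the path does the transition state lie? How high is the barrier?

I need two conventions to go on. On the bonds, the bond orders are of Wiberg's kind, in the IAO basis. On the energies, barriers are counted from the minimum at the reactant end of the path; unless something else is named they are given in electronic energy, in the gas phase, at B3LYP-D3(BJ)/def2-SVP.

I take the sequence to begin with. In the calculation, along the path O7-C4 changes before C2-C5.

Next the place of the saddle point. I find that the transition state comes at 39% of the stretch of the path in which the bonds change.

Now the height. The climb comes out as a 25.7 kcal/mol barrier in electronic energy above the minimum at the reactant end of the path at B3LYP-D3(BJ)/def2-SVP in the gas phase. The second level, on the same geometry, gives a 31.2 kcal/mol barrier in electronic energy above the minimum at the reactant end of the path at ωB97M-V/def2-TZVP//B3LYP-D3(BJ)/def2-SVP in the gas phase.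

I walk on, past the top. What I want to look at here is the pair of ring-closing contacts: the gap between C2 and C5 on one side of the ring, the gap between O7 and C4 on the other. How do the two stand against each other just beyond the saddle point? The computed path shows that at 49% of the stretch of the path in which the bonds change the electronic energy at B3LYP-D3(BJ)/def2-SVP in the gas phase is 24.7 kcal/mol above the minimum at the reactant end of the path, with C2-C5 at 2.32 Å (bond order 0.40), O7-C4 at 2.08 Å (0.27).

Then I go toward the product end. There I look at the same two contacts again. Has the carbon-carbon bond reached the length of a single bond? What is left between the oxygen and its former methylene partner? And where does the energy stand relative to my starting minimum? Close to the end of the stretch, at 97% of that stretch the energy is 0.0 kcal/mol, with C2-C5 at 1.72 Å (bond order 0.87), O7-C4 at 2.50 Å (0.03).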